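Isobutene has two methyl groups on one end of its double bond, and methylketene has a methyl group on the carbon next to its carbonyl carbon: `C[C:6](C)=[CH2:3].O=[C:1]=[CH:4][CH3:9]>>C[C:6](C)([C:1](=O)[CH:4]=[CH2:9])[CH3:3]`. The steps of one class all share one pattern of changing bonds between the same elements; in this step a carbon-carbon bond forms, a carbon-hydrogen bond forms, a carbon-hydrogen bond breaks, a carbon-carbon single bond becomes a double bond and two carbon-carbon double bonds become single bonds; the members are steps that start from two molecules, taken from a public data set and computed anew. The class takes in which changing bonds share an atom and leaves out all else in a structure; in size the members go up to 10 non-hydrogen atoms. In the alkene, C6 is the carbon with the two methyl groups and C3 is the methylene end; C3 bears two hydrogens and C6 bears none. In the ketene, C1 bears the oxygen and is double-bonded to C4, while C4 bears one hydrogen and the methyl carbon C9. H9 is one of the three hydrogens on C9. The C9-H9 bond breaks and the C3-H9 bond forms. In the same step the new C6-C1 bond forms. C6-C3 drops to a single bond, C1-C4 drops to a single bond, and C4-C9 rises to a double bond. At the saddle point the reacting atoms C6, C1, C4, C9, H9 and C3 form a ring of six atoms. The product is a ketone with C1 as its carbonyl carbon, bonded to C6 and to the new vinyl group C4-C9; C6 now bears three methyl groups, and C3 is the new one. Counted from the separated molecules: electronic energies, gas phase, geometries from B3LYP-D3(BJ)/def2-SVP throughout. The barrier of this step: 33.5 kcal/mol at B3LYP-D3(BJ)/def2-SVP; 42.7 kcal/mol at ωB97M-V/def2-TZVP; the move, +9.2 kcal/mol. In its class, 41 steps computed alike, the same change comes to +8.4 kcal/mol in the median and to between +7.5 kcal/mol and +10.1 kcal/mol in eight of ten: this step lies inside that span. The rule to carry over to a next step of this class computed alike: barrier at B3LYP-D3(BJ)/def2-SVP plus the class's median gives the barrier at ωB97M-V/def2-TZVP, within 1.7 kcal/mol for eight of ten or more of the steps counted. For this step the sum of 33.5 kcal/mol and the median is 41.9 kcal/mol; the barrier at ωB97M-V/def2-TZVP is 42.7 kcal/mol, 0.8 kcal/mol away, within the allowance; without the median the distance is 9.2 kcal/mol. The 41 steps counted include this step.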